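Notes on this step, structures as drawn: `[OH+]=C([C:4](Cl)=[CH2:1])/[CH:5]=[CH:6]/Cl>>OC1=[CH:5][C@@H:6](Cl)[CH2:1][C+:4]1Cl`. C1 is a plain methylene end, and its neighbour C4 carries a chlorine. C6 sits at the other end of the chain with one hydrogen and one chlorine, and its neighbour C5 carries one hydrogen. C4 and C5 are both bonded to the carbon that holds the oxygen. That oxygen has a hydrogen and the formal positive charge. As drawn, from left to right, this step is a Nazarov cyclisation.

What has to change: one new bond, C1-C6, forms. C1-C4 and C5-C6 are drawn double on the left, and each drops to a single bond on the right, as does the carbon-oxygen bond, while the bond between C5 and the carbon that holds the oxygen rises from single to double. The product ring has five atoms. In the product, the formal positive charge stands on C4, next to its chlorine, and the oxygen is a hydroxyl group on the ring.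

For the bookkeeping, by bond order is meant the Wiberg bond order in the IAO basis, by charge the IAO charge, at B3LYP-D3(BJ)/def2-SVP. Open points: how long is C1-C6 at the saddle point? How far have the three bonds C1-C6, C1-C4 and C5-C6 moved by then? Do the two ends of the new bond change in charge on the way there? Where does the saddle point lie between reactant and product? How high is the climb, and where does the step end?

The optimised structure has C1-C6 at 2.10 Å at the transition state, and the ring closure ends with C1-C6 at 1.54 Å at the product end of the path. The calculation gives C1-C6 with a bond order of 0.43 at the transition state, and C1-C6 has covered 43% of the way to its product bond order. The two carbon-carbon double bonds drawn on the left appear as C1-C4 with a bond order of 1.40 and C5-C6 with a bond order of 1.31.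

On charge, the methylene end has a charge of -0.19 e on C1 at the reactant end of the path and a charge of -0.21 e on C1 at the transition state. For the other end of the new bond, the pair is a charge of -0.05 e on C6 at the reactant end of the path and a charge of -0.07 e on C6 at the transition state.

As for its place between reactant and product, the saddle point is central. The path runs in one stage.

Now the energies. Unless something else is named, an energy here is an electronic energy at ωB97M-V/def2-TZVP on geometries from B3LYP-D3(BJ)/def2-SVP in the gas phase, and a barrier is counted from the reactant at its lowest located minimum. For this step the calculation has a barrier of 20.4 kcal/mol in electronic energy above the reactant at its lowest located minimum at ωB97M-V/def2-TZVP//B3LYP-D3(BJ)/def2-SVP in the gas phase. The step closes with a -2.4 kcal/mol reaction energy in electronic energy between the separate, relaxed molecules of the two sides at ωB97M-V/def2-TZVP//B3LYP-D3(BJ)/def2-SVP in the gas phase.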